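`O=[C:6]1[CH2:7]/[C:3](=C/OC(F)(F)F)[O:1]1>>O=[C:6]=[O:1].FC(F)(F)OC=[C:3]=[CH2:7]`

`O=[C:6]1[CH2:7]/[C:3](=C/Cc2ccccc2)[O:1]1>>O=[C:6]=[O:1].C(Cc1ccccc1)=[C:3]=[CH2:7]`

Each of the two reactions drawn here, read from left to right, is a loss of carbon dioxide from a 4-alkylidene beta-lactone to an allene.

The trifluoromethoxy member and the benzyl member share one core: a four-membered lactone ring carrying an exocyclic carbon-carbon double bond. Around that ring lie the carbonyl carbon C6, the methylene carbon C7, the alkene-bearing carbon C3 and the ring oxygen O1, which links C3 to C6. Both members undergo one drawn change. C7-C6 breaks and O1-C3 breaks, while C7-C3 rises to a double bond and C6-O1 rises to a double bond. No bond forms between atoms that were previously unbonded. The ring opens into two molecules: C6 leaves with its two oxygens as carbon dioxide, and C7, C3 and the exocyclic carbon make up the allene chain, with C3 at its centre. The one changed group stands on that exocyclic carbon, which is bonded to C3 and also bears a hydrogen. In the trifluoromethoxy member the group is attached through its oxygen; in the benzyl member it is attached through a methylene carbon carrying a phenyl ring. The group therefore sits next to a reacting atom, and each allene retains it.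

The two barriers have the same kind of zero: the reactant at its lowest located minimum; a gap is called only where it is larger than 1.0 kcal/mol; the numbers compared are electronic energies at B3LYP-D3(BJ)/def2-SVP; the geometries come from the gas phase for both media. In the gas phase, the trifluoromethoxy member has a barrier of 54.5 kcal/mol and the benzyl member one of 44.3 kcal/mol, a gap of 10.2 kcal/mol with the benzyl member as the lower. In a conductor-like polarizable continuum model of acetonitrile the barrier is 54.5 kcal/mol for the trifluoromethoxy member and 41.3 kcal/mol for the benzyl member: the benzyl member has the lower barrier, by 13.2 kcal/mol. Between the gas phase and the conductor-like model of acetonitrile the two barriers move by 0.0 kcal/mol (the trifluoromethoxy member) and -3.0 kcal/mol (the benzyl member); with its sign, as the benzyl member's barrier less the trifluoromethoxy member's, the gap reads -10.2 kcal/mol and then -13.2 kcal/mol: a move of 3.0 kcal/mol. Taking the counted pairs of the class together, 48 pairs of 48 reactions, a single barrier moves by a median of 2.4 kcal/mol, the gap of a pair by a median of 1.3 kcal/mol, signs left aside; eight of ten gaps stay within 2.5 kcal/mol; where the gap is called in the gas phase, in 35 pairs, the order holds in the conductor-like model of acetonitrile in 31, turns in 1 and is too close to call in 3; this pair is one of those counted. With a further pair of the class in view, the gap in the gas phase carries over to the conductor-like model of acetonitrile as it is, within 2.5 kcal/mol in eight cases of ten; against a gap's 1.3 kcal/mol, a barrier's own median move is 2.4 kcal/mol: more, but not twice as much; how true the continuum model is lies outside these numbers. For this pair the gap's move is 3.0 kcal/mol: beyond the 2.5 kcal/mol that covers eight cases of ten; and the order stands: the lower barrier is the benzyl member's in the gas phase and in the conductor-like model of acetonitrile.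

How often such an estimate holds was counted on some computed cases of the class; for further cases it may hold less often.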